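`O=C1CC[N+:5](=[CH2:9])[N-:2]1.CCC(=O)/[CH:1]=[CH:3]\C`

Two bonds have to be made, C9-C3 and N2-C1, and the reaction as drawn is `O=C1CC[N+:5](=[CH2:9])[N-:2]1.CCC(=O)/[CH:1]=[CH:3]\C>>CCC(=O)[C@H:1]1[N:2]2C(=O)CC[N:5]2[CH2:9][C@H:3]1C`. As drawn, from left to right, this step is a 1,3-dipolar cycloaddition of an azomethine imine to an alkene. By bond order is meant the Wiberg bond order in the IAO basis. In the same step C9-N5 drops to a single bond, and C3-C1 drops to a single bond.

The molecule `[CH2:9]=[N+:5]1CCC(=O)[N-:2]1` is a five-membered ring that carries a carbonyl group. N5 bears the formal positive charge and the double bond to the methylene carbon C9. N2, bonded to N5, bears the formal negative charge and is also joined to the carbonyl carbon of the ring. In `C/[CH:3]=[CH:1]\C(=O)CC` the double bond joins C1, which carries the propanoyl group, to C3, which carries the methyl group.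

Each new bond joins one end of this alkene to one end of the three-atom unit C9, N5, N2: C9 goes to C3, and N2 goes to C1. On the right of the drawing a second ring has closed, and it contains C1, C3, C9, N5 and N2. The propanoyl group stays on C1 and the methyl group stays on C3. The path followed here runs through the exo transition state, in which the propanoyl carbonyl group is s-cis to the C3-C1 double bond.

What has to be settled is where the transition state lies, how high it stands, and in what order the new bonds change. Here the level is B3LYP-D3(BJ)/def2-SVP in the gas phase, energies are told in electronic energy and a barrier is measured from the complex of the two partners, save where something else is named.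

The atoms to watch are C9 and C3, then N2 and C1. Once 24% of the stretch of the path in which the bonds change lies behind, the electronic energy at B3LYP-D3(BJ)/def2-SVP in the gas phase has come to 11.3 kcal/mol above the complex of the two partners; C9-C3 measures 2.32 Å (bond order 0.21), N2-C1 measures 2.51 Å (0.11).

Where does the transition state lie? The transition state lies at 39% of the stretch of the path in which the bonds change.

How far have the bond changes come at that point? Judged by how far the bond changes have come at the transition state, 35% on average (under 40% early, over 60% late), the transition state is early; the per cent of the stretch says where it lies on the way, which is another measure.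

Which of the two new bonds stands further along there? C9-C3 is further along than N2-C1 at the transition state.

How high does the transition state stand? The calculation gives a barrier of 13.8 kcal/mol at B3LYP-D3(BJ)/def2-SVP in the gas phase, in electronic energy, above the complex of the two partners. Beside it stands a barrier of 17.5 kcal/mol at ωB97M-V/def2-TZVP//B3LYP-D3(BJ)/def2-SVP in the gas phase, in electronic energy, above the complex of the two partners.

Do C9-C3 and N2-C1 change together or one after the other? Along the path N2-C1 lags behind C9-C3. Along the path the bonds change in one stage.

Where on the stretch does each new bond reach the middle of its change? C9-C3 has made half of its change by 41% of the stretch of the path in which the bonds change, while N2-C1 has made half of its change by 66% of that stretch.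

The same atoms, C9 with C3 and N2 with C1, come up again at the next point. Once 75% of the stretch of the path in which the bonds change lies behind, the electronic energy at B3LYP-D3(BJ)/def2-SVP in the gas phase has come to 0.9 kcal/mol above the complex of the two partners; C9-C3 measures 1.59 Å (bond order 0.91), N2-C1 measures 2.00 Å (0.59). The path goes on beyond the point at 75% of that stretch: the energy there is still 26.8 kcal/mol above the minimum at the product end of the path. The step has a reaction energy of -25.9 kcal/mol at B3LYP-D3(BJ)/def2-SVP in the gas phase, in electronic energy, between the minima at the two ends of the path.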